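`C1C[C:5](=[O+:1][O-:7])C1.COC(C[OH:2])OC`

Notes to self, structures first. One partner holds a four-membered carbon ring. C5 is an atom of that ring, with two methylene carbons as its ring neighbours, and it carries O1 by a double bond. O1 has the formal plus charge and is bonded to O7, which has the formal minus charge. The other partner is a small alcohol: O2 holds H2 and sits on a methylene carbon, and next to that methylene stands a carbon with two methoxy groups and one hydrogen.

The reaction as drawn: `C1C[C:5](=[O+:1][O-:7])C1.COC(C[OH:2])OC>>COC(C[O:2][C:5]1([O:1][OH:7])CCC1)OC`. As drawn, from left to right, this step is an addition of the O-H bond of a single water or alcohol molecule across a carbonyl oxide, computed in the gas phase.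

Reading across the arrow: C5-O2 forms, O7-H2 forms and O2-H2 breaks. C5-O1 drops to a single bond. H2 leaves O2 and ends up on O7, and the formal charges on O1 and O7 are gone on the right-hand side. C5 there holds four single bonds: to O1, to O2 and to its two ring neighbours. The drawing gives the list of changes and leaves their timing open.

In the calculation, the path runs in one stage. Two conventions for everything below. Unless something else is named, barriers are counted from the complex of the two partners and given in electronic energy, in the gas phase, at B3LYP-D3(BJ)/def2-SVP. By bond order is meant the Wiberg bond order in the IAO basis.

Now along the path. The atoms to watch are H2, O2, O7 and C5, with the three bonds among them that are drawn as forming or breaking. 25% of the way along the stretch of the path in which the bonds change, the electronic energy at B3LYP-D3(BJ)/def2-SVP in the gas phase lies 9.0 kcal/mol above the complex of the two partners; C5-O2 measures 2.13 Å (bond order 0.22), O7-H2 measures 1.48 Å (0.26), O2-H2 measures 1.05 Å (0.62).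

Where does the transition state lie? 34% of the stretch of the path in which the bonds change lies before the transition state. Next, the same place by another yardstick. Early or late is judged here by the bond orders: on average the three forming and breaking bonds have come 31% of their way at the transition state (early under 40%, late over 60%), which makes it early; the place on the way, in per cent of the stretch, is a second measure.

How high does the path stand at that point? The climb comes out as a 9.6 kcal/mol barrier at B3LYP-D3(BJ)/def2-SVP in the gas phase, in electronic energy, above the complex of the two partners. Alongside stands a 10.1 kcal/mol barrier at ωB97M-V/def2-TZVP//B3LYP-D3(BJ)/def2-SVP in the gas phase, in electronic energy, above the complex of the two partners.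

Do the bonds change together or one after the other? Along the path O7-H2 and O2-H2 change together. For the two bonds at H2, O7-H2 reaches half of its change at 39% of the stretch of the path in which the bonds change, and O2-H2 reaches half of its change at 39% of that stretch. At C5, C5-O2 reaches half of its change at 44% of that stretch. At the transition state, C5-O2, O7-H2 and O2-H2 are about equally far along.

Back to H2 and O7, and to C5 with O2. 49% of the way along the stretch of the path in which the bonds change, the electronic energy at B3LYP-D3(BJ)/def2-SVP in the gas phase lies 3.7 kcal/mol above the complex of the two partners; C5-O2 measures 1.93 Å (bond order 0.54), O7-H2 measures 1.03 Å (0.66), O2-H2 measures 1.48 Å (0.22).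

The path goes on beyond the point at 49% of that stretch: the energy there is still 30.3 kcal/mol above the minimum at the product end of the path. The calculation gives a -26.6 kcal/mol reaction energy at B3LYP-D3(BJ)/def2-SVP in the gas phase, in electronic energy, between the minima at the two ends of the path.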